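I begin at the reactant end of the path, with the structures as drawn. The reaction is `COC(=O)[C:1](C#N)=[N+:3]=[N-:6].CC/[CH:2]=[N:4]/C>>CC[C@H:2]1[C@:1](C#N)(C(=O)OC)[N:3]=[N:6][N:4]1C`. As drawn, from left to right, this step is a 1,3-dipolar cycloaddition of a diazo compound to an imine.

I take the diazo compound now. C1 carries the ester group and the cyano group. It is double-bonded to N3, and N3 is double-bonded to the terminal N6. N3 bears the formal plus charge and N6 the formal minus charge. Now the imine. C2 carries an ethyl group and one hydrogen. It is double-bonded to N4, and N4 carries a methyl group.

I commit to the connections. C1 must bond to C2. N6 must bond to N4. So two bonds form, C1-C2 and N6-N4. C1-N3 drops to a single bond. C2-N4 drops to a single bond. N3 and N6 stay drawn as a double bond in the product. The product as drawn holds a five-membered ring of C1, N3, N6, N4 and C2. No formal charge remains there. C1 ends up with four neighbours: C2, N3, the ester carbon and the cyano carbon. C2 keeps its ethyl group and its hydrogen, and both C1 and C2 are drawn as stereocentres. N4 keeps its methyl group and stands between N6 and C2 in the ring.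

That is the map. Now I need a scale. What follows is electronic energy at B3LYP-D3(BJ)/def2-SVP in the gas phase, with each barrier counted from the complex of the two partners, wherever nothing else is named. Bond orders are Wiberg bond orders in the IAO basis.

The two atom pairs to watch are C1 with C2 and N6 with N4. In the calculation, 1% into the stretch of the path in which the bonds change, the electronic energy at B3LYP-D3(BJ)/def2-SVP in the gas phase stands at 15.9 kcal/mol above the complex of the two partners; C1-C2 is 2.60 Å long (bond order 0.06), N6-N4 is 2.41 Å long (0.06).

Where does the transition state lie? In the calculation, the transition state is reached at 44% of the stretch of the path in which the bonds change. The reacting atoms there form a ring of five atoms. The form is s-trans: the oxygen of the non-reacting carbonyl group on C1 lies on the side of its bond to C1 away from the double bond C1-N3. I look again at C1-C2 and N6-N4. On the computed path, 44% into the stretch of the path in which the bonds change, the electronic energy at B3LYP-D3(BJ)/def2-SVP in the gas phase stands at 30.8 kcal/mol above the complex of the two partners; C1-C2 is 2.12 Å long (bond order 0.43), N6-N4 is 1.93 Å long (0.48).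

The point at 44% of that stretch is not the path's end: its energy stands 35.4 kcal/mol above the minimum at the product end of the path. The path as a whole carries a -4.6 kcal/mol reaction energy between the minima at the two ends of the path, in electronic energy at B3LYP-D3(BJ)/def2-SVP in the gas phase.

How high is the barrier? The calculation gives a 30.8 kcal/mol barrier above the complex of the two partners, in electronic energy at B3LYP-D3(BJ)/def2-SVP in the gas phase, and beside it stands a 32.4 kcal/mol barrier above the complex of the two partners, in electronic energy at ωB97M-V/def2-TZVP//B3LYP-D3(BJ)/def2-SVP in the gas phase.

How much of their way have the two forming bonds come at the transition state? Early or late is judged here by the bond orders: on average the two forming bonds have come 42% of their way at the transition state (early under 40%, late over 60%), which makes it central; the place on the way, in per cent of the stretch, is a second measure. Along the path the bonds change in one stage.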